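On seeing the structures, the forecaster thought of a group transfer in which all the changing bonds would reorganize in one cyclic arrangement. The structures themselves are quickly described: partner A is `[H]/[C-:3]=[N+:2]1\CC[C:6]1=O`, which bears N2, C3 and C6, and partner B is `C=[CH2:1]`, which bears C1 and H1. Partner A is drawn as a four-membered ring that contains N2 and the carbonyl carbon C6, with a formally negative C3 attached outside the ring to the formally positive N2. Partner B is the plain two-carbon alkene. In the product `C=[CH:1][C:6](=O)CC[N:2]=[CH2:3]` the ring is gone. C3-H1 forms and C6-C1 forms, while C1-H1 breaks and C6-N2 breaks, and what was the ring becomes an open chain with a vinyl ketone at one end and an imine at the other.

The forecaster reasoned that C3 should be the natural acceptor of the hydrogen. It reasoned likewise that C6 should be the natural partner for C1. The cost was expected to lie in the vinylic bond to hydrogen, which the forecaster judged to be strong and not acidic. The forecaster argued that the opening of the ring would help only after the transition state, so a high barrier was expected. For the geometry, the forecaster pictured C3 pulling the hydrogen, so that C3-H1 should be partly made at the saddle point. The carbon-carbon bond C6-C1 was expected to form later and should still be stretched there. The forecaster concluded that the transition state would sit midway along the path, since the breaking bonds were thought to be partly advanced while the new ones would be only partly made.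

Now the calculation. The reacting atoms form a ring of five at the transition state, and the geometry there has 1.52 Å for C3-H1 and 1.89 Å for C6-C1 and 1.29 Å for C1-H1 and 1.67 Å for C6-N2 at the transition state. For scale, the calculation gives C3-H1 measuring 1.10 Å at the product end of the path and C6-C1 measuring 1.49 Å. The transition vector has a single imaginary frequency of 1003i cm-1. Its character is that of a hydrogen in flight: of the stretching of the four forming and breaking bonds in the imaginary mode, C1-H1 makes up 51%, and of the stretching of the four forming and breaking bonds in the imaginary mode, C3-H1 makes up 46%.

How far has each bond changed at this point? A word on definitions comes in here: the bond orders are of Wiberg's kind, in the IAO basis and the charges are IAO charges, at B3LYP-D3(BJ)/def2-SVP. On that scale C6-C1 stands at 50% of its change in bond order at the transition state, and C6-N2 stands at 34% of its change in bond order. For the two bonds to hydrogen, at the transition state, C1-H1 and C3-H1 are about equally far along. Over the whole set, the four forming and breaking bonds have made 41% of their change in bond order on average at the transition state. Together these figures put C6-C1 ahead of C3-H1, so by this measure the guess that C6-C1 would form later does not hold. As for the course of events, the path has a single stage, and along the path C6-C1 changes before C6-N2.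

The energies need their convention: energies are given in electronic energy at M06-2X/def2-TZVP//B3LYP-D3(BJ)/def2-SVP in the gas phase, unless something else is named, and a barrier is counted from the complex of the two partners. The calculation gives a 46.0 kcal/mol barrier in electronic energy above the complex of the two partners at M06-2X/def2-TZVP//B3LYP-D3(BJ)/def2-SVP in the gas phase. Across the step it gives a reaction energy of -55.1 kcal/mol in electronic energy between the minima at the two ends of the path at M06-2X/def2-TZVP//B3LYP-D3(BJ)/def2-SVP in the gas phase. A decomposition of the climb from the separated molecules is also available: the 38.1 kcal/mol of electronic energy to distort partner A, the 23.2 kcal/mol of electronic energy to distort partner B and the electronic interaction energy of -26.6 kcal/mol between them add up to the barrier of 34.7 kcal/mol in electronic energy above the separated molecules at B3LYP-D3(BJ)/def2-SVP in the gas phase.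

The verdicts can then be taken item by item. On the hydrogen's new bond: the blind forecast of 1.40 Å for C3-H1 at the transition state came out 0.12 Å too short, which counts as a hit. On the carbon-carbon bond: the forecast of 2.05 Å for C6-C1 came out 0.16 Å too long. On the place of the saddle point along the path: the blind forecast that the transition state would be central holds: this is a central transition state. On the height of the barrier: the blind forecast of 46.0 kcal/mol for the barrier in electronic energy above the complex of the two partners at M06-2X/def2-TZVP//B3LYP-D3(BJ)/def2-SVP in the gas phase came out exactly right, which counts as a hit.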